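Before anything changes, the reactant is a branched diene whose inner carbon carries a nitrogen bearing both a hydroxyl group and an amino group.

`C/C=C(/C)[C:4](=[CH2:9])[N:6]([OH:1])[NH2:3]>>C/C=C(/C)[C:4]([CH3:9])([NH2:3])[N:6]=[O:1]`

In the product that carbon holds a methyl group, the amino group and a nitroso group. C9-H1 and C4-N3 form, while O1-H1 and N6-N3 break, and the reacting atoms form a ring of six atoms at the transition state.

Atom by atom, the IAO charge, at B3LYP-D3(BJ)/def2-SVP, in e at the reactant end of the path, then at the transition state, then at the product end: H1 0.36, 0.29, 0.13; O1 -0.47, -0.40, -0.25; N6 0.02, -0.02, 0.05; N3 -0.42, -0.32, -0.52; C4 0.10, 0.21, 0.19; C9 -0.36, -0.62, -0.39.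

C9 is the terminal methylene carbon that ends as the methyl group, and N3 is the nitrogen of the amino group. Of the three places it is at the transition state that C9 is most negative: by 0.26 e against the reactant end of the path, by 0.23 e against the product end; of the three places it is at the transition state that N3 is most positive: by 0.10 e against the reactant end of the path, by 0.20 e against the product end.

C4 is the carbon joined to that methylene end, to the butenyl group and to N6. On the way to the transition state C4 and N3 have become more positive by 0.11 e and 0.10 e: the two largest such shifts among the named atoms.

Once more in the order reactant end of the path, transition state, product end, the bonds that change have these Wiberg orders (IAO basis, at B3LYP-D3(BJ)/def2-SVP): C9-H1 0.00, 0.22, 0.95; C4-N3 0.01, 0.64, 1.00; O1-H1 0.86, 0.65, 0.00; N6-N3 1.06, 0.79, 0.10; N6-O1 0.93, 1.17, 1.89; C4-C9 1.85, 1.33, 1.00.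

The amino group passes from N6 to the neighbouring carbon, and H1 passes from the hydroxyl oxygen to the methylene end. In the calculation, among the bonds that form or break the one furthest along at the transition state is C4-N3, which forms, at 63% of its change in bond order; the one least far along is C9-H1, which forms, at 23%.

Over the bonds that form or break (C9-H1, C4-N3, O1-H1 and N6-N3), and not over those that only change their order, the synchronicity at the transition state comes to 0.73; at 1 all of them would have gone through the same share of their change in bond order.

The Wiberg orders of an atom's own changing bonds, summed at the reactant end of the path, then at the transition state, then at the product end: C9 (C9-H1 and C4-C9): 1.85, 1.55, 1.95, with its lowest value at the transition state; N3 (C4-N3 and N6-N3): 1.07, 1.43, 1.10, with its highest value at the transition state; C4 (C4-N3 and C4-C9): 1.86, 1.97, 2.00, with a value at the transition state that is neither its lowest nor its highest by as much as 0.10.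

Where a labelled atom with two or more changing bonds is more negative at the transition state than at either end of the path, the sum of these bonds' orders is lowest at the transition state, by 0.10 or more against both ends, in 95 of every 100 such atoms in the steps computed for this set as this one was, neither lowest nor highest by that much in 5, and highest in 0; C9 belongs to the 95 with the lowest sum at the transition state.

For the passage of the amino group and of H1 in the same step, the calculation gives a barrier of 57.8 kcal/mol in electronic energy above the minimum at the reactant end of the path at ωB97M-V/def2-TZVP//B3LYP-D3(BJ)/def2-SVP in the gas phase.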